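The amine borane `[BH3-:4][NH2+:6]C1CCC1` carries a four-membered cyclobutyl ring on N6. N6 also bears H6 and one other hydrogen and is bonded to B4, and B4 bears H4 and two other hydrogens. As drawn, N6 has a formal positive charge and B4 a formal negative charge. The partner `[O:7]=[CH:5]C1CC1` has a three-membered cyclopropyl ring on C5; C5 also bears one hydrogen and is doubly bonded to O7, which carries no hydrogen. The labelled step is `C1CC([NH2+:6][BH3-:4])C1.C1CC1[CH:5]=[O:7]>>C1CC([NH:6][BH2:4])C1.C1CC1[CH2:5][OH:7]`. As drawn, from left to right, this step is a transfer of two hydrogens from an amine borane to a carbonyl group. H6 leaves N6 and ends on O7, and H4 leaves B4 and ends on C5. Two bonds therefore form, H6-O7 and H4-C5, and two break, H6-N6 and B4-H4. C5-O7 drops to a single bond. Six atoms carry the change as drawn: H6, N6, B4, H4, C5 and O7. The cyclopropyl ring sits on C5, the atom that receives H4, and the cyclobutyl ring sits on N6, the atom that gives up H6. Neither ring takes part in the drawn bond changes. In `[BH2:4][NH:6]C1CCC1` N6 remains bonded to B4 and keeps the cyclobutyl ring, and in `[OH:7][CH2:5]C1CC1` O7 bears the former H6.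

Charges are IAO charges and bond orders are Wiberg bond orders in the IAO basis. Unless something else is named, an energy here is an electronic energy at B3LYP-D3(BJ)/def2-SVP in the gas phase and a barrier is counted from the complex of the two partners. The path has a single stage. The atoms to watch are H4, which passes from B4 to C5, and H6, which passes from N6 to O7: once 24% of the stretch of the path in which the bonds change lies behind, the electronic energy at B3LYP-D3(BJ)/def2-SVP in the gas phase has come to 11.2 kcal/mol above the complex of the two partners; H6-O7 measures 1.55 Å (bond order 0.15), H4-C5 measures 1.69 Å (0.17), H6-N6 measures 1.05 Å (0.74), B4-H4 measures 1.25 Å (0.77).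

Where does the transition state lie? The transition state lies at 41% of the stretch of the path in which the bonds change. How high does it stand? Its height comes out as a barrier of 14.7 kcal/mol at B3LYP-D3(BJ)/def2-SVP in the gas phase, in electronic energy, above the complex of the two partners, set beside a barrier of 18.5 kcal/mol at ωB97M-V/def2-TZVP//B3LYP-D3(BJ)/def2-SVP in the gas phase, in electronic energy, above the complex of the two partners. How do the bond orders class this transition state, as early, central or late? Early or late is judged here by the bond orders: on average the four forming and breaking bonds have come 41% of their way at the transition state (early under 40%, late over 60%), which makes it central; the place on the way, in per cent of the stretch, is a second measure.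

Then the bonds to look at are H6-O7 and H4-C5 on the one side and H6-N6 and B4-H4 on the other: once 73% of the stretch of the path in which the bonds change lies behind, the electronic energy at B3LYP-D3(BJ)/def2-SVP in the gas phase has come to 0.3 kcal/mol below the complex of the two partners; H6-O7 measures 0.98 Å (bond order 0.76), H4-C5 measures 1.12 Å (0.83), H6-N6 measures 1.74 Å (0.11), B4-H4 measures 1.73 Å (0.12). The point at 73% of that stretch is not the path's end: its energy stands 11.1 kcal/mol above the minimum at the product end of the path. The step has a reaction energy of -11.4 kcal/mol at B3LYP-D3(BJ)/def2-SVP in the gas phase, in electronic energy, between the minima at the two ends of the path.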